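`N1(C(Oc2ccc(C(/C=C/c3ccc(cc3)N(C)C)=O)c([c:7]2)OC[CH:2]=[CH2:1])=O)CCCCC1`

Question: how close do C7 and C1 stand at the transition state, and how high is the barrier to that structure?

The step as drawn is `N1(C(Oc2ccc(C(/C=C/c3ccc(cc3)N(C)C)=O)c([c:7]2)OC[CH:2]=[CH2:1])=O)CCCCC1>>O(C(=O)N1CCCCC1)c1[c:7]2c(c(cc1)C(/C=C/c1ccc(cc1)N(C)C)=O)OC[CH:2][CH2:1]2`. The change drawn is a closure of a six-membered ring by an aryl radical onto an allyl group.

Answer: begin with the structures. In the reactant, C7 is the ring carbon that carries the radical and no hydrogen. One neighbour of C7 bears the carbamate oxygen with its piperidine ring, and the other bears the allyl ether oxygen. That ether oxygen is linked through a methylene carbon to C2, and C2 is double-bonded to the terminal carbon C1. The enone chain with its dimethylaminophenyl group stands on the ring carbon next to the ether-bearing carbon. C1-C7 forms, and C1-C2 becomes a single bond. The new ring in the product has six members and holds the ether oxygen. The radical centre of the product is drawn on C2.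

How long are these two bonds at the transition state? The reactant has C1-C2 measuring 1.32 Å in the path's first minimum. The calculation then finds C1-C7 measuring 2.32 Å in the transition state and C1-C2 measuring 1.34 Å in the transition structure. The product has C1-C7 of length 1.51 Å at the end of the path and C1-C2 measuring 1.48 Å at the path's end.

How high does the barrier lie, and where does the step finish? For the energies, gas-phase electronic energy is meant, counted from the minimum on the reactant side. Structures and energies are those of OrbMol v2, a neural network potential. The formation of C1-C7 comes with an 8.3 kcal/mol barrier. For the step as a whole, the calculation returns a -38.8 kcal/mol reaction energy between the minima at either end. The barrier rests on one starting conformer. The potential stands in for ωB97M-V in def2-TZVPD.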